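`CC(=O)[CH:6]=[N+:9]=[N-:8].C[C:7]#[C:1]CO`

Let us look at what is drawn on the board. The diazo carbon C6 carries an acetyl group in `CC(=O)C=[N+]=[N-]` and an ethyl group in `CCC=[N+]=[N-]`. The alkyne is `C[C:7]#[C:1]CO` in both members, with a methyl group on C7 and a hydroxymethyl group on C1. We write out the acetyl case with its labels: `CC(=O)[CH:6]=[N+:9]=[N-:8].C[C:7]#[C:1]CO>>CC(=O)[C@@H:6]1[N:9]=[N:8][C:7](C)=[C:1]1CO`. In the product C6 is joined to C1 and N8 is joined to C7, so a ring of five atoms closes. Along the way C6-N9 drops to a single bond in the drawing, and C7-C1 drops from a triple to a double bond. The one group we change sits directly on an atom that gains a bond.

From these structures alone the forecaster reasoned that the filled orbital of the diazo compound would meet the empty orbital of the alkyne. An alkyl group on C6 would leave that filled orbital high in energy. An acetyl group would pull electron density out of C6 and would lower that orbital. The forecaster concluded that the ethyl member would have the lower barrier, and it guessed a figure for the gap between the two members.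

Our convention for the energies: the level is ωB97M-V/def2-TZVP//B3LYP-D3(BJ)/def2-SVP in the gas phase, the energies are given in electronic energy and a barrier is counted from the separated molecules, unless something else is named. The blind forecast that the ethyl member would have the lower barrier holds: the barrier in electronic energy above the separated molecules at ωB97M-V/def2-TZVP//B3LYP-D3(BJ)/def2-SVP in the gas phase for the acetyl member, 15.5 kcal/mol, is higher than that for the ethyl member, 14.3 kcal/mol. On the size of the gap, the blind forecast of 6.0 kcal/mol for the gap by which the ethyl member would lie below the other, both barriers taken in electronic energy above the separated molecules at ωB97M-V/def2-TZVP//B3LYP-D3(BJ)/def2-SVP in the gas phase, came out 4.8 kcal/mol too large. In the calculation itself, the barrier in electronic energy above the separated molecules at ωB97M-V/def2-TZVP//B3LYP-D3(BJ)/def2-SVP in the gas phase of the ethyl member lies 1.2 kcal/mol below that of the acetyl member.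

Now we go to the two saddle points. In both transition states the reacting atoms form a ring of five atoms, and in that of the acetyl member the carbonyl group is turned s-trans to the reacting C6-N9 double bond. The changed group stands on C6. The bond to ask about next is C6-C1, and we put both members on the board: C6-C1 at the transition state of the acetyl member, 2.23 Å, is shorter than that bond at the transition state of the ethyl member, 2.28 Å. The other new bond, N8-C7, starts from N8, which stands two bonds away from C6. For this one, N8-C7 at the transition state of the ethyl member, 2.33 Å, is longer than that bond at the transition state of the acetyl member, 2.24 Å.

Lengths alone leave open how far the bonding has come, so we need a measure for that. Here bond orders are Wiberg bond orders in the IAO basis, at B3LYP-D3(BJ)/def2-SVP. How far have the two new bonds come in each member? In the calculation, the mean share of their change in bond order that the two forming bonds have made at the transition state of the acetyl member, 28%, and that at the transition state of the ethyl member, 25%, are about the same. The transition state is early in both members. And how evenly do the two bonds change? The acetyl member shows a synchronicity of 0.94 at the transition state of the acetyl member, and the ethyl member shows a synchronicity of 0.89 at the transition state of the ethyl member.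

Where does the step end? At the closed ring, the reaction energy in electronic energy between the separate, relaxed molecules of the two sides at ωB97M-V/def2-TZVP//B3LYP-D3(BJ)/def2-SVP in the gas phase for the acetyl member, -52.8 kcal/mol, is higher than that for the ethyl member, -59.0 kcal/mol. Another pair of barriers belongs on the board as well: the barrier in electronic energy above the separated molecules at B3LYP-D3(BJ)/def2-SVP in the gas phase for the ethyl member, 11.0 kcal/mol, is higher than that for the acetyl member, 9.1 kcal/mol.

Does the N8-C7 distance at the transition state go along with the barrier in this pair?

In this pair the lower barrier in electronic energy above the separated molecules at ωB97M-V/def2-TZVP//B3LYP-D3(BJ)/def2-SVP in the gas phase goes with the longer N8-C7 distance at the transition state.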